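Start from the two molecules as drawn. In `CC(=O)[C:5]#[N+:2][O-:7]` the carbon C5 carries an acetyl group and is triply bonded to N2, which bears a formal positive charge; N2 is joined to O7, which bears the formal negative charge. In `C[C:8](C)=[CH:4]C=O` the carbon C8 carries two methyl groups and is doubly bonded to C4, which holds one hydrogen and the aldehyde group.

What has to happen for these two to become `CC(=O)[C:5]1=[N:2][O:7][C:8](C)(C)[C@H:4]1C=O`? Two bonds form: C5-C4 is a new bond, and O7-C8 is a new bond. The bond C5-N2 drops to a double bond, and C4-C8 drops to a single bond. The product holds a ring of five atoms, made of C5, N2, O7, C8 and C4, with the acetyl group still on C5, both methyl groups on C8 and the aldehyde group on C4, which is now a stereocentre.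

What shape does the saddle point have? In the calculation the reacting atoms form a ring of five atoms there. The saddle point and the minima on both sides of it were optimised at B3LYP-D3(BJ)/def2-SVP, and every other level named below is a single point on those structures.

How high is the barrier, and how does its value depend on the level that evaluates it? A convention comes before any energy: the level is B3LYP-D3(BJ)/def2-SVP in the gas phase and the energies are given in electronic energy, unless something else is named; a barrier is counted from the separated molecules.

What does keeping the name of the method and taking the other basis set do? Here, set against B3LYP-D3(BJ)/def2-SVP, B3LYP-D3(BJ)/def2-TZVP//B3LYP-D3(BJ)/def2-SVP raises the barrier, counted from the separated molecules, by 2.7 kcal/mol, both in electronic energy in the gas phase.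

What does the second level with the geometry's own basis set do? For that one, set against B3LYP-D3(BJ)/def2-SVP, PBE0-D3(BJ)/def2-SVP//B3LYP-D3(BJ)/def2-SVP moves the barrier, counted from the separated molecules, by 0.3 kcal/mol, which counts as about the same, both in electronic energy in the gas phase.

Three levels remain, and each gets its own answer. As the calculation has it, set against B3LYP-D3(BJ)/def2-SVP, ωB97M-V/def2-TZVP//B3LYP-D3(BJ)/def2-SVP raises the barrier, counted from the separated molecules, by 3.7 kcal/mol, both in electronic energy in the gas phase. Next, set against B3LYP-D3(BJ)/def2-SVP, ωB97X-D/6-311+G(d,p)//B3LYP-D3(BJ)/def2-SVP raises the barrier, counted from the separated molecules, by 4.2 kcal/mol, both in electronic energy in the gas phase. And then, set against B3LYP-D3(BJ)/def2-SVP, ωB97X-D/def2-TZVP//B3LYP-D3(BJ)/def2-SVP raises the barrier, counted from the separated molecules, by 6.4 kcal/mol, both in electronic energy in the gas phase.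

Which barriers stand behind these shifts? In the same order of levels, keeping the structures of the saddle point and of the minima on both sides as B3LYP-D3(BJ)/def2-SVP gave them, the barrier in electronic energy above the separated molecules in the gas phase is 6.3 kcal/mol at B3LYP-D3(BJ)/def2-SVP, 9.0 kcal/mol at B3LYP-D3(BJ)/def2-TZVP, 6.6 kcal/mol at PBE0-D3(BJ)/def2-SVP, 10.0 kcal/mol at ωB97M-V/def2-TZVP, 10.4 kcal/mol at ωB97X-D/6-311+G(d,p) and 12.7 kcal/mol at ωB97X-D/def2-TZVP.

What of the energy of the reaction itself? The geometry's own level yields a reaction energy in electronic energy between the separate, relaxed molecules of the two sides at B3LYP-D3(BJ)/def2-SVP in the gas phase that comes to -43.1 kcal/mol. With the other basis set the result is a reaction energy in electronic energy between the separate, relaxed molecules of the two sides at B3LYP-D3(BJ)/def2-TZVP//B3LYP-D3(BJ)/def2-SVP in the gas phase that comes to -38.8 kcal/mol. The next level in the order comes with a reaction energy in electronic energy between the separate, relaxed molecules of the two sides at PBE0-D3(BJ)/def2-SVP//B3LYP-D3(BJ)/def2-SVP in the gas phase that comes to -49.4 kcal/mol. After it stands a reaction energy in electronic energy between the separate, relaxed molecules of the two sides at ωB97M-V/def2-TZVP//B3LYP-D3(BJ)/def2-SVP in the gas phase that comes to -51.9 kcal/mol. The two remaining single points give a reaction energy in electronic energy between the separate, relaxed molecules of the two sides at ωB97X-D/6-311+G(d,p)//B3LYP-D3(BJ)/def2-SVP in the gas phase that comes to -47.9 kcal/mol and a reaction energy in electronic energy between the separate, relaxed molecules of the two sides at ωB97X-D/def2-TZVP//B3LYP-D3(BJ)/def2-SVP in the gas phase that comes to -45.7 kcal/mol.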